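The nitrile ylide `[CH:2]#[N+:8][CH2-:1]` carries hydrogen alone on its two end carbons: one hydrogen on C2 and two on C1, with N8 between them bearing the formal positive charge and C1 the formal negative charge. The alkyne `CCC[C:3]#[C:6]C` has a propyl group on C3 and a methyl group on C6. The whole step is drawn as `[CH:2]#[N+:8][CH2-:1].CCC[C:3]#[C:6]C>>CCC[C:3]1=[C:6](C)[CH2:1][N:8]=[CH:2]1`. The step drawn here, read from left to right, is a 1,3-dipolar cycloaddition of a nitrile ylide to an alkyne. Two bonds form, C2-C3 and C1-C6, and C3-C6 and C2-N8 each drop to a double bond. The product carries a five-membered ring with one nitrogen in it. How high is the barrier of this step? How far does the answer move with the kind of energy, and with the point from which the count starts?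

Unless something else is named, an energy here is an electronic energy at ωB97M-V/def2-TZVP on geometries from B3LYP-D3(BJ)/def2-SVP in the gas phase, and a barrier is counted from the separated molecules. The calculation gives a barrier in electronic energy above the separated molecules at ωB97M-V/def2-TZVP//B3LYP-D3(BJ)/def2-SVP in the gas phase that comes to 12.3 kcal/mol. The first correction brings a barrier in electronic energy with zero-point energy above the separated molecules at ωB97M-V/def2-TZVP//B3LYP-D3(BJ)/def2-SVP in the gas phase that comes to 13.5 kcal/mol. Next comes a barrier in enthalpy above the separated molecules at ωB97M-V/def2-TZVP//B3LYP-D3(BJ)/def2-SVP in the gas phase that comes to 12.9 kcal/mol. The step to free energy leads to a barrier in free energy (harmonic, 1 atm) above the separated molecules at ωB97M-V/def2-TZVP//B3LYP-D3(BJ)/def2-SVP in the gas phase that comes to 25.4 kcal/mol. A change in the treatment of the low modes brings a barrier in free energy (low modes after Grimme, 1 atm) above the separated molecules at ωB97M-V/def2-TZVP//B3LYP-D3(BJ)/def2-SVP in the gas phase that comes to 25.5 kcal/mol. For a dissolved species, the standard state of the free energy is the fixed concentration at which that species is taken to be present. Referred to such a concentration, the harmonic treatment brings a barrier in free energy (harmonic, 1 M) above the separated molecules at ωB97M-V/def2-TZVP//B3LYP-D3(BJ)/def2-SVP in the gas phase that comes to 23.5 kcal/mol. The treatment after Grimme then brings a barrier in free energy (low modes after Grimme, 1 M) above the separated molecules at ωB97M-V/def2-TZVP//B3LYP-D3(BJ)/def2-SVP in the gas phase that comes to 23.6 kcal/mol.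

The two partners also form a complex, a minimum of its own at the reactant end of the path. That second zero yields a barrier in electronic energy above the complex of the two partners at ωB97M-V/def2-TZVP//B3LYP-D3(BJ)/def2-SVP in the gas phase that comes to 16.4 kcal/mol. For free energy, the same zero brings a barrier in free energy (low modes after Grimme, 1 atm) above the complex of the two partners at ωB97M-V/def2-TZVP//B3LYP-D3(BJ)/def2-SVP in the gas phase that comes to 18.1 kcal/mol. How far apart do the two zeros lie? Counted from the complex of the two partners the barrier in electronic energy at B3LYP-D3(BJ)/def2-SVP in the gas phase is 5.2 kcal/mol higher than counted from the separated molecules. The depth of the complex is no sharp number here: in a double-zeta basis close partners borrow each other's basis functions, and that lowers both the complex and the transition state by a few kcal/mol against the separated molecules.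

Where does the path lead? The step shows a reaction energy in electronic energy between the minima at the two ends of the path at ωB97M-V/def2-TZVP//B3LYP-D3(BJ)/def2-SVP in the gas phase that comes to -88.7 kcal/mol. The step also shows a reaction energy in electronic energy between the minima at the two ends of the path at B3LYP-D3(BJ)/def2-SVP in the gas phase that comes to -84.2 kcal/mol.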